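Let me start with the ring. The reactant is `C[C@H:2]1[C:6](=[O:7])[CH2:3][CH:4]=[C:1]1C(F)(F)F`, and I count five ring atoms. C6 is the carbonyl carbon and carries O7. Its two ring neighbours are C2 and C3, and these two are unlike. C2 bears a methyl group and one hydrogen, and it is a stereocentre. C3 is a plain methylene. C2 is also joined to C1, which bears the trifluoromethyl group. C1 is double-bonded to C4, and C4 closes the ring through C3.

Now I write down what has to happen. On the E-alkene path the reaction is `C[C@H:2]1[C:6](=[O:7])[CH2:3][CH:4]=[C:1]1C(F)(F)F>>C/[CH:2]=[C:1](/C(F)(F)F)[CH:4]=[CH2:3].[C-:6]#[O+:7]`. On the Z-alkene path it is `C[C@H:2]1[C:6](=[O:7])[CH2:3][CH:4]=[C:1]1C(F)(F)F>>C/[CH:2]=[C:1](\C(F)(F)F)[CH:4]=[CH2:3].[C-:6]#[O+:7]`. Two bonds break, C2-C6 and C3-C6, and C6 leaves with O7 as carbon monoxide. C2-C1 rises to a double bond. C4-C3 rises to a double bond. C1-C4 drops to a single bond, and C6-O7 rises to a triple bond. The methyl group stays on C2, the trifluoromethyl group stays on C1, and C3 ends as a terminal methylene.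

Both paths change these same bonds. The fork lies in the geometry of the new double bond at C2-C1. One path gives the E-alkene `C=C/C(=C\C)C(F)(F)F`, the other gives the Z-alkene `C=C/C(=C/C)C(F)(F)F`. I have three questions. How long is each bond to C6 at each transition state? How high is each barrier above the common reactant? And what sets the two transition states apart?

One convention comes in here, for the charges further on: bond orders are Wiberg bond orders in the IAO basis and charges are IAO charges, at B3LYP-D3(BJ)/def2-SVP.

I take the E-alkene path now. Its optimised saddle point shows 2.08 Å for C2-C6 and 2.25 Å for C3-C6 at the E-alkene transition state. For its place on the path, the E-alkene transition state is late.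

I turn to the Z-alkene path. Its saddle point shows 2.11 Å for C2-C6 and 2.16 Å for C3-C6 at the Z-alkene transition state. For its place on the path, the Z-alkene transition state is central.

Now the charges on the atoms in play. The two paths are about the same in the charge on C2, the charge on C3 and the charge on C6, all at the transition state.

That leaves the heights of the two paths. For all energies from here on, the level is ωB97M-V/def2-TZVP//B3LYP-D3(BJ)/def2-SVP in the gas phase and the energies are given in electronic energy, unless something else is named; a barrier is counted from the reactant at its lowest located minimum. I start from the one reactant and go to each saddle point. From the Z-alkene path to the E-alkene path the barrier in electronic energy above the reactant at its lowest located minimum at ωB97M-V/def2-TZVP//B3LYP-D3(BJ)/def2-SVP in the gas phase goes up by 4.0 kcal/mol, from 54.5 kcal/mol to 58.5 kcal/mol. With both barriers in place, the Z-alkene path is favoured over the E-alkene path, of the paths computed.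

Next I look at the far side of each path, where the diene and carbon monoxide stand apart. The reaction energy in electronic energy between the separate, relaxed molecules of the two sides at ωB97M-V/def2-TZVP//B3LYP-D3(BJ)/def2-SVP in the gas phase on the Z-alkene path, 27.6 kcal/mol, is higher than that on the E-alkene path, 25.4 kcal/mol.

I also want the barriers at the level of the geometries. Here the barrier in electronic energy above the reactant at its lowest located minimum at B3LYP-D3(BJ)/def2-SVP in the gas phase on the E-alkene path, 56.2 kcal/mol, is higher than that on the Z-alkene path, 52.1 kcal/mol.

Now I set the two saddle points side by side at the methylene end of the ring. In the calculation, C3-C6 at the Z-alkene transition state, 2.16 Å, is shorter than that bond at the E-alkene transition state, 2.25 Å.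

Does the barrier go along with the C3-C6 distance at the transition state in this pair?

In this pair the lower barrier in electronic energy above the reactant at its lowest located minimum at ωB97M-V/def2-TZVP//B3LYP-D3(BJ)/def2-SVP in the gas phase goes with the shorter C3-C6 distance at the transition state.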